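Start with what the forecaster could see, and what it could not. It saw the two drawn molecules, the product, the bonds that change, and the method and medium to be used. It saw no energy, no length, no bond order. You are in the same position for a moment, so look at the drawings with me. Partner A is `[NH:1]=[C:6](N)N`, which bears N1 and C6, and partner B is `C[C:3]([NH2:8])=O`, which bears C3 and N8. The whole step, with labels, is `N[C:6](N)=[NH:1].C[C:3](=O)[NH2:8]>>C[C:3](=O)[NH:1][C:6](N)(N)[NH2:8]`.

What has to happen? N1 is the doubly bonded nitrogen of the first molecule, and C3 is the carbonyl carbon of the second. The bond N1-C3 forms. The bond C6-N8 forms as well. The bond C3-N8 breaks. The bond C6-N1 drops to a single bond. Follow the four labelled atoms round and you find that they close on themselves, so the reacting atoms make a ring of four.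

Now the reasoning from the structures alone. The forecaster reasoned that N8 should leave C3 reluctantly, since its lone pair was thought to be shared with the carbonyl group. It argued that this sharing would have to be given up as C3-N8 stretches. The forecaster thought that C6 would pay too, because it would give up its conjugated double bond and end up bonded to four nitrogens. It reasoned that a ring of four atoms would force awkward angles on the changing bonds. From all this the forecaster expected a barrier of the kind it associated with uncatalysed exchange through four centres.

What about the geometry? The forecaster reasoned that C3 would be turning tetrahedral and should carry partial bonds to both nitrogens, so that C3-N8 would be stretched but still present. It expected C6-N8 to be the somewhat longer of the two, because N8 would still be bound mainly to C3. With making and breaking thought to be at similar stages, the forecaster judged that the transition state would be central.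

Now turn to the calculation, and begin where the drawings leave off, with the lengths. How long is the new contact to C6? The optimised saddle point has C6-N8 at 1.87 Å at the transition state, on its way to C6-N8 at 1.46 Å at the product end of the path. On that distance, the blind forecast of 2.00 Å for C6-N8 at the transition state was 0.13 Å too long, which counts as a hit. And the bond that is being given up? It starts as C3-N8 at 1.36 Å at the reactant end of the path, and the saddle point shows C3-N8 at 1.65 Å at the transition state. The forecast of 1.90 Å for C3-N8 was 0.25 Å too long. The remaining new bond appears as N1-C3 at 1.54 Å.

Lengths tell you where the atoms are; bond orders tell you how far the bonding has moved. A word on definitions: the charges are IAO charges and the bond orders are of Wiberg's kind, in the IAO basis. By that count, N1-C3 has covered 71% of the way to its product bond order at the transition state. Next to it, C6-N8 has covered 48% of the way to its product bond order, and C3-N8 has covered 47% of the way to its product bond order. How does the average look? On average the three forming and breaking bonds stand at 55% of their change in bond order. As to where this saddle point lies along the path, the blind forecast that the transition state would be central holds: this is a central transition state.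

That leaves the height. Here is the convention: barriers are counted from the separated molecules; unless something else is named they are given in electronic energy, in the gas phase, at B3LYP-D3(BJ)/def2-SVP. What does each molecule pay, and what do they get back? In the computed decomposition, the 41.6 kcal/mol of electronic energy to distort partner A, the 51.5 kcal/mol of electronic energy to distort partner B and the electronic interaction energy of -55.6 kcal/mol between them add up to the barrier of 37.5 kcal/mol in electronic energy above the separated molecules at B3LYP-D3(BJ)/def2-SVP in the gas phase. For the height of the climb, the blind forecast of 46.0 kcal/mol for the barrier in electronic energy above the separated molecules at B3LYP-D3(BJ)/def2-SVP in the gas phase was 8.5 kcal/mol too high.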